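What barrier does this step have in two kinds of calculation, and what carries over from it to a next step of its class? In `O=[C:2]([CH:6]=[N+:9]=[N-:7])[CH2:3]Cc1cccc(F)c1>>[N:7]#[N:9].O=[C:2]=[CH:6][CH2:3]Cc1cccc(F)c1`, the carbon C6 carries one hydrogen and the diazo group, with N9 bound to it and N7 at the end, and C6 stands next to the carbonyl carbon C2. C3 is a methylene carbon on C2, and it carries a second methylene group that ends in a phenyl ring with fluorine meta to the chain. As drawn, from left to right, this step is a Wolff rearrangement. The reactant is a neutral diazo ketone, with a formal plus charge on N9 and a formal minus charge on N7. The C6-N9 bond breaks, and N9 and N7 leave as dinitrogen, where N9-N7 rises to a triple bond and neither atom has a formal charge. The C3-C2 bond breaks as well, and C3 forms a new bond to C6. The other product is a ketene, in which C2-C6 rises to a double bond: C2 now bears the oxygen and C6, while C6 bears hydrogen and C3. Both barriers are electronic energies in the gas phase, counted from the reactant at its lowest located minimum, on geometries from B3LYP-D3(BJ)/def2-SVP. This step's barrier is 36.9 kcal/mol at M06-2X/def2-TZVP and 32.9 kcal/mol at ωB97M-V/def2-TZVP: it moves by -4.0 kcal/mol. Eight of ten of the 107 steps of its class computed alike show a move between -4.3 kcal/mol and -3.7 kcal/mol, with a median of -4.0 kcal/mol: this step lies inside that span. What carries over to a next step computed alike is the barrier at M06-2X/def2-TZVP plus the class's median, with an allowance of 0.3 kcal/mol, as an estimate of the barrier at ωB97M-V/def2-TZVP: of the steps counted, eight of ten or more bear that out. This step itself: 36.9 kcal/mol at M06-2X/def2-TZVP against 32.9 kcal/mol at ωB97M-V/def2-TZVP, 4.0 kcal/mol apart; with the median added 32.9 kcal/mol, 0.0 kcal/mol apart: within the allowance. The 107 steps counted include this step.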